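`C[C:2]#[N+:7][CH-:6]/[C:9](C)=[C:3](/c1ccc(Cl)cc1)[CH3:10]`

You have to make H10-C2 and break H10-C10 in this case, and you read both off this reaction: `C[C:2]#[N+:7][CH-:6]/[C:9](C)=[C:3](/c1ccc(Cl)cc1)[CH3:10]>>C/[CH:2]=[N:7]/[CH:6]=[C:9](/C)[C:3](c1ccc(Cl)cc1)=[CH2:10]`. As drawn, from left to right, this step is a [1,6] shift of hydrogen from a methyl group, cis to the dipole on the far carbon of the vinyl group, to the nitrile carbon of a C-vinyl nitrile ylide, giving a 2-azatriene. What stands on the left? An open-chain nitrile ylide, with a formal plus charge on N7 and a formal minus charge on C6. C2 is joined to N7 by a triple bond and carries a methyl group. C6 bears one hydrogen. C3-C9 is the double bond of the vinyl group, with a methyl group on C9 and a para-chlorophenyl ring on C3. And where is H10 at the start? C10 is a methyl carbon on C3, and H10 is one of its three hydrogens.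

What stands on the right? An open chain again, and this molecule has no formal charges. H10-C2 is the new bond, and C2 now has a double bond to N7 in place of the triple bond. H10-C10 is gone, and C10 is a methylene end with two hydrogens. What has to happen along the carbon chain between the two ends? C10-C3 rises to a double bond, C3-C9 drops to a single bond, and C9-C6 rises to a double bond. The para-chlorophenyl ring now stands on a carbon of the new methylene double bond, and C6 bears its one hydrogen on a double bond to C9.

Each reaction energy is the difference between the reactant and the product, each at its lowest located minimum: what the product side has, less what the reactant side has; the class is one in which one molecule becomes another; the geometries, the harmonic frequencies and the energies all come from one level, B3LYP-D3(BJ)/def2-SVP in the gas phase; each species counts as an ideal gas at 1 atm, 298.15 K; what is called the entropy term is minus the temperature times the change of entropy: plus where entropy is lost, minus where it is gained. This step's reaction energy: -21.5 kcal/mol in electronic energy, -20.4 kcal/mol in free energy; the correction is +1.1 kcal/mol. The number of molecules stays the same, so translation and nearly all rotation carry over: the entropy term alone comes to +0.9 kcal/mol; the rest of the correction, +0.2 kcal/mol, is zero-point energy and thermal enthalpy. Over all 17,607 computed steps in which one molecule becomes another, whatever their class, none larger than 26 non-hydrogen atoms, the median correction is +0.1 kcal/mol, four in five from -1.6 kcal/mol to +3.1 kcal/mol; where no class is known, the rule by the count of molecules adds nothing to the electronic reaction energy; keep a margin of 3.0 kcal/mol. The 166 steps counted for this class have their median correction at +2.2 kcal/mol, and four in five of the corrections lie between +1.3 kcal/mol and +3.2 kcal/mol; this step's own correction lies under that range. With the class known, add 2.2 kcal/mol to a further step's electronic reaction energy to get the one in free energy, with a margin of 1.0 kcal/mol, and at least four in five of the counted corrections lie that near the median; a margin here is on the correction alone, not on the reaction energy's own accuracy. On this step the rule by the count of molecules adds nothing: -21.5 kcal/mol against -20.4 kcal/mol computed, 1.1 kcal/mol apart, inside the count's margin of 3.0 kcal/mol. The class's rule yields -21.5 kcal/mol plus 2.2 kcal/mol, that is -19.3 kcal/mol, and leaves 1.1 kcal/mol to the computed -20.4 kcal/mol: outside the class's margin of 1.0 kcal/mol; the two estimates are equally close.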